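In the reactant `[CH2:11]=[C:3](/[CH:5]=[CH:1]\[CH:10]=[CH:7]/[CH3:4])c1ccncc1`, a pyridine ring and a terminal methylene carbon C11 both sit on C3. The ring is attached at the carbon opposite its nitrogen. From C3 a chain of C5, C1, C10 and C7 runs out to the methyl carbon C4. As drawn, C3-C11, C1-C5 and C7-C10 are double bonds, with single bonds between them. One hydrogen of the methyl group, H4, is the atom that moves, and the two paths part over where it lands.

The one-seven hydrogen shift to EZ-alkenes is drawn as `c1cc([C:3](=[CH2:11])/[CH:5]=[CH:1]\[CH:10]=[CH:7]/[CH3:4])ccn1>>c1cc(/[C:3]([CH3:11])=[CH:5]/[CH:1]=[CH:10]\[CH:7]=[CH2:4])ccn1`. In this path H4-C4 breaks and H4-C11 forms. C4-C7 rises to a double bond, C10-C1 rises to a double bond and C5-C3 rises to a double bond. C7-C10 drops to a single bond, C1-C5 drops to a single bond and C3-C11 drops to a single bond. The one-five hydrogen shift to Z-alkene is drawn as `C=C(c1ccncc1)/[CH:5]=[CH:1]\[CH:10]=[CH:7]/[CH3:4]>>C=C(c1ccncc1)[CH2:5]/[CH:1]=[CH:10]\[CH:7]=[CH2:4]`. Here H4-C4 breaks as well, and H4-C5 forms. C4-C7 rises to a double bond and C10-C1 rises to a double bond. C7-C10 drops to a single bond and C1-C5 drops to a single bond. The double bond at the methylene end stays as drawn in the product `C=C/C=C\CC(=C)c1ccncc1`.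

The forecaster reasoned that the chain of the reactant would already be coiled. The forecaster thought that the twist needed for the one-seven shift would then cost little. The forecaster argued that the saturated C5 of the one-five product would sever the conjugated system, and that the transition state leading there would already pay for this. The forecaster reasoned that the one-seven product would keep an unbroken triene on the pyridine ring, and that its transition state would inherit much of that stabilisation. The pyridine ring was expected to spread the developing pi density at C3 and C11 in the one-seven transition state. The forecaster expected that the one-seven path would have the lower barrier; it guessed a definite size for the gap as well.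

For the energies, here the level is ωB97M-V/def2-TZVP//B3LYP-D3(BJ)/def2-SVP in the gas phase, energies are told in electronic energy and a barrier is measured from the reactant at its lowest located minimum, save where something else is named. The blind forecast that the one-seven hydrogen shift to EZ-alkenes path would have the lower barrier holds: the barrier in electronic energy above the reactant at its lowest located minimum at ωB97M-V/def2-TZVP//B3LYP-D3(BJ)/def2-SVP in the gas phase on the one-five hydrogen shift to Z-alkene path, 39.8 kcal/mol, is higher than that on the one-seven hydrogen shift to EZ-alkenes path, 25.9 kcal/mol. Now the size of the gap. The blind forecast of 10.0 kcal/mol for the gap by which the one-seven hydrogen shift to EZ-alkenes path would lie below the other, both barriers taken in electronic energy above the reactant at its lowest located minimum at ωB97M-V/def2-TZVP//B3LYP-D3(BJ)/def2-SVP in the gas phase, came out 3.9 kcal/mol too small.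

With the barriers in place, each transition state can be followed in turn. For the bond orders, the bond orders are of Wiberg's kind, in the IAO basis, at B3LYP-D3(BJ)/def2-SVP. The saddle point of the one-seven shift has H4-C11 at 1.37 Å and H4-C4 at 1.36 Å at the transition state of the one-seven hydrogen shift to EZ-alkenes path. There, H4-C11 has covered 48% of the way to its product bond order, and H4-C4 has covered 51% of the way to its product bond order. In the calculation, H4-C4 and H4-C11 are about equally far along at the transition state of the one-seven hydrogen shift to EZ-alkenes path. The saddle point of the one-five shift has H4-C5 at 1.46 Å and H4-C4 at 1.43 Å at the transition state of the one-five hydrogen shift to Z-alkene path. At this point, H4-C5 has covered 47% of the way to its product bond order, and H4-C4 has covered 52% of the way to its product bond order. The same question gets its answer here too: H4-C4 and H4-C5 are about equally far along at the transition state of the one-five hydrogen shift to Z-alkene path. Along the reaction coordinate, the transition state is central in both paths.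

Between the rivals, the one-seven hydrogen shift to EZ-alkenes path is favoured over the one-five hydrogen shift to Z-alkene path, of the paths computed, and the barrier in electronic energy above the reactant at its lowest located minimum at ωB97M-V/def2-TZVP//B3LYP-D3(BJ)/def2-SVP in the gas phase of the one-five hydrogen shift to Z-alkene path lies 13.9 kcal/mol above that of the one-seven hydrogen shift to EZ-alkenes path. A second pair of barriers stands beside these, and the barrier in electronic energy above the reactant at its lowest located minimum at B3LYP-D3(BJ)/def2-SVP in the gas phase on the one-seven hydrogen shift to EZ-alkenes path, 19.4 kcal/mol, is lower than that on the one-five hydrogen shift to Z-alkene path, 37.7 kcal/mol. The two shifts also end differently. The reaction energy in electronic energy between the reactant and the product, each at its lowest located minimum at ωB97M-V/def2-TZVP//B3LYP-D3(BJ)/def2-SVP in the gas phase on the one-five hydrogen shift to Z-alkene path, 2.3 kcal/mol, is higher than that on the one-seven hydrogen shift to EZ-alkenes path, -2.5 kcal/mol.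

The bond that breaks is common to both paths, and it is the place to set the two saddle points side by side. The share of its change in bond order that H4-C4 has made at the transition state of the one-seven hydrogen shift to EZ-alkenes path, 51%, and that at the transition state of the one-five hydrogen shift to Z-alkene path, 52%, are about the same. In distance, H4-C4 at the transition state of the one-five hydrogen shift to Z-alkene path, 1.43 Å, is longer than that bond at the transition state of the one-seven hydrogen shift to EZ-alkenes path, 1.36 Å. How does the barrier go with the H4-C4 distance at the transition state? In this pair the lower barrier in electronic energy above the reactant at its lowest located minimum at ωB97M-V/def2-TZVP//B3LYP-D3(BJ)/def2-SVP in the gas phase goes with the shorter H4-C4 distance at the transition state.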